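What could the forecaster see, and what not? It saw the reactant `C#C[C:7]([C@@H]1[NH:3][CH2:1]1)=[O:8]` and the product `C#C[C@H:7]([C@@H]1[N:3]=[CH:1]1)[OH:8]`, the bonds that change, the level and the medium. It saw no number of the calculation.

The drawn structures say this much. The reactant carries a ketone group on a three-membered ring that holds a nitrogen atom. C1-H1 breaks and C7-H1 forms. N3-H3 breaks and O8-H3 forms. The ketone becomes an alcohol as C7-O8 drops to a single bond, and C1-N3 rises to a double bond inside the small ring. At the saddle point the reacting atoms form a ring of six atoms.

How did the reasoning go from there? The forecaster pictured H1 moving as a hydride-like particle between two carbons set close to each other, in a cramped arrangement that should be costly. It reasoned that a carbon-nitrogen double bond inside a three-membered ring would put the product well above the reactant. The forecaster thought the alkynyl group would steady the carbonyl a little and would give no help at O8. From all this it expected a high barrier. The forecaster concluded that a product lying so high should give a late transition state. It expected C1-H1 to be stretched well past a normal bond there, and it expected C7-H1 to be somewhat shorter than C1-H1 yet still long.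

What has to be known first? The place of H1 between its two carbons. In the optimised reactant one finds C1-H1 at 1.10 Å at the reactant end of the path, and the saddle point has C1-H1 at 1.41 Å at the transition state. On this breaking bond, the forecast of 1.42 Å for C1-H1 was 0.01 Å too long, which counts as a hit. Where does H1 stand on the receiving side? The computed structure shows C7-H1 at 1.60 Å, against C7-H1 at 1.11 Å at the product end of the path. The blind forecast of 1.32 Å for C7-H1 at the transition state was 0.28 Å too short.

And the other hydrogen? The saddle point places N3-H3 at 1.73 Å and O8-H3 at 1.03 Å.

Lengths alone do not tell how far each bond has come, and a second measure is needed. A word on that measure: by bond order is meant the Wiberg bond order in the IAO basis, by charge the IAO charge, at B3LYP-D3(BJ)/def2-SVP. For the hydrogen that goes to oxygen, N3-H3 has made 82% of its change in bond order at the transition state, and O8-H3 has made 80% of its change in bond order. For the hydrogen that goes to carbon, C1-H1 has made 50% of its change in bond order, and C7-H1 has made 40% of its change in bond order. As for the sequence, along the path N3-H3 changes before C1-H1, while along the path C1-H1 and C7-H1 change together. How far is the whole set? By the calculation, on average the four forming and breaking bonds stand at 63% of their change in bond order at the transition state. Concerning the position of the saddle point, the blind forecast that the transition state would be late holds: the saddle point is late.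

What does the product cost, and what the climb? The convention comes before any energy: energies are given in electronic energy at M06-2X/def2-TZVP//B3LYP-D3(BJ)/def2-SVP in the gas phase, unless something else is named, and a barrier is counted from the minimum at the reactant end of the path. The two ends of the path are separated by a reaction energy of 23.9 kcal/mol in electronic energy between the minima at the two ends of the path at M06-2X/def2-TZVP//B3LYP-D3(BJ)/def2-SVP in the gas phase. How much does the height depend on the method? With the geometry method itself the calculation gives a barrier of 82.8 kcal/mol in electronic energy above the minimum at the reactant end of the path at B3LYP-D3(BJ)/def2-SVP in the gas phase. A second functional on the same structures yields a barrier of 86.6 kcal/mol in electronic energy above the minimum at the reactant end of the path at ωB97M-V/def2-TZVP//B3LYP-D3(BJ)/def2-SVP in the gas phase. The third value is a barrier of 86.8 kcal/mol in electronic energy above the minimum at the reactant end of the path at M06-2X/def2-TZVP//B3LYP-D3(BJ)/def2-SVP in the gas phase. Against this height, the blind forecast of 52.0 kcal/mol for the barrier in electronic energy above the minimum at the reactant end of the path at M06-2X/def2-TZVP//B3LYP-D3(BJ)/def2-SVP in the gas phase was 34.8 kcal/mol too low.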